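A methylthio group and a hydrogen sit on the reacting carbon at one end of each ketene, and a doubly bonded oxygen sits on the reacting carbon next to it: `CS[CH:5]=[C:8]=O.CS[CH:7]=[C:9]=O>>CS[C@@H:5]1[C:8](=O)[C@H:7](SC)[C:9]1=O`. The step drawn here, read from left to right, is a [2+2] cycloaddition of two ketenes to a cyclobutane-1,3-dione. Both reactants are the same molecule, methylthioketene, `CSC=C=O`, drawn twice with separate labels. One copy holds C5 and C8, the other C7 and C9. C5 and C7 are the carbons with the sulfur group, while C8 and C9 are the carbons with the oxygen. Two bonds form, and each joins a sulfur-bearing carbon of one molecule to the oxygen-bearing carbon of the other: C5-C9 forms, and C8-C7 forms. C5-C8 drops to a single bond, and C7-C9 drops to a single bond. The product, `CS[C@H:5]1[C:9](=O)[C@@H:7](SC)[C:8]1=O`, has a new four-membered ring in the order C5, C8, C7, C9. C8 and C9 are now ring ketones on opposite corners. C5 and C7 each bear a hydrogen and a methylthio group, and both are stereocentres with a drawn configuration. Counted from the separated molecules: electronic energies, gas phase, geometries from B3LYP-D3(BJ)/def2-SVP throughout. This step's barrier reads 19.5 kcal/mol at B3LYP/def2-SVP and 12.5 kcal/mol at B3LYP-D3(BJ)/def2-SVP, a move by -7.0 kcal/mol. In its class, 50 steps computed alike, the same change comes to -6.7 kcal/mol in the median and to between -8.0 kcal/mol and -5.1 kcal/mol in eight of ten: this step lies inside that span. What carries over to a next step computed alike is the barrier at B3LYP/def2-SVP plus the class's median, with an allowance of 1.6 kcal/mol, as an estimate of the barrier at B3LYP-D3(BJ)/def2-SVP: the sum lay that near in eight of ten or more of the steps counted. With nothing added this step's barriers at B3LYP/def2-SVP and at B3LYP-D3(BJ)/def2-SVP lie 7.0 kcal/mol apart; with the median added the sum reads 12.8 kcal/mol and misses by 0.3 kcal/mol: within the allowance. This step belongs to the 50 steps counted.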